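`c1ccc(O/[CH:5]=[CH:1]/[CH:4]=[CH2:6])cc1.FC[CH:9]=[O:2]`

One group is the whole change today: on C5 of the diene, a hydrogen gives way to a phenoxy group. Here is the phenoxy member as drawn, `c1ccc(O/[CH:5]=[CH:1]/[CH:4]=[CH2:6])cc1.FC[CH:9]=[O:2]>>FC[C@@H:9]1[CH2:6][CH:4]=[CH:1][C@@H:5](Oc2ccccc2)[O:2]1`, and here is the hydrogen member, `[CH2:6]=[CH:4][CH:1]=[CH2:5].FC[CH:9]=[O:2]>>FC[C@@H:9]1[CH2:6][CH:4]=[CH:1][CH2:5][O:2]1`. The partner in both is `O=CCF`.

Now read the drawing with me. Where do the new bonds go? C6-C9 forms between the methylene end of the diene and the carbonyl carbon of the partner. C5-O2 forms between the other end of the diene and the carbonyl oxygen. In the same step C9-O2 drops to a single bond, C6-C4 and C1-C5 drop to single bonds, and C4-C1 rises to a double bond. And the phenoxy group? It stands on C5, the very atom at one end of a new bond, and that puts the change directly on a reacting atom.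

You now have three questions to carry along. What happens to the barrier? How long is each new bond at the transition state? What charge sits on the atoms of C5-O2?

Take the energies to begin with: energies are given in electronic energy at ωB97M-V/def2-TZVP//B3LYP-D3(BJ)/def2-SVP in the gas phase and a barrier is counted from the separated molecules, unless something else is named. In the calculation, from the hydrogen member to the phenoxy member the barrier in electronic energy above the separated molecules at ωB97M-V/def2-TZVP//B3LYP-D3(BJ)/def2-SVP in the gas phase goes down by 7.7 kcal/mol, from 24.0 kcal/mol to 16.3 kcal/mol.

Now open up the two transition states. For what comes next, by bond order is meant the Wiberg bond order in the IAO basis, by charge the IAO charge, at B3LYP-D3(BJ)/def2-SVP. In both members the transition state is exo, with the reacting atoms in a ring of six atoms. The change was made at C5. The bond to ask about is therefore C5-O2. C5-O2 at the transition state of the phenoxy member, 2.23 Å, is longer than that bond at the transition state of the hydrogen member, 2.06 Å. And at the other end of the diene, what has become of C6-C9? C6-C9 at the transition state of the phenoxy member, 1.98 Å, is shorter than that bond at the transition state of the hydrogen member, 2.05 Å. Which of the two new bonds has come further in the phenoxy member? At the transition state of the phenoxy member, C6-C9 is further along than C5-O2. Where along the path does each transition state stand? Here the transition state of the hydrogen member is central, and the transition state of the phenoxy member is early.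

Next, the charges on the atoms of the bond that carries the change. The charge on C5 at the transition state of the phenoxy member, 0.19 e, is more positive than that at the transition state of the hydrogen member, -0.13 e, and the charge on O2 at the transition state of the hydrogen member, -0.45 e, is more positive than that at the transition state of the phenoxy member, -0.52 e. What about the atoms of the other new bond? Here the two members are about the same in the charge on C6 and the charge on C9, all at the transition state.

Where does the step end for each member? Computed over the whole step, the reaction energy in electronic energy between the separate, relaxed molecules of the two sides at ωB97M-V/def2-TZVP//B3LYP-D3(BJ)/def2-SVP in the gas phase for the hydrogen member, -29.8 kcal/mol, is higher than that for the phenoxy member, -36.3 kcal/mol. Go back to the barriers for a moment and compare a second set: the barrier in electronic energy above the separated molecules at B3LYP-D3(BJ)/def2-SVP in the gas phase for the phenoxy member, 10.0 kcal/mol, is lower than that for the hydrogen member, 18.1 kcal/mol.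

One question is left for you. Does the C6-C9 distance at the transition state go along with the barrier here?

In this pair the lower barrier in electronic energy above the separated molecules at ωB97M-V/def2-TZVP//B3LYP-D3(BJ)/def2-SVP in the gas phase goes with the shorter C6-C9 distance at the transition state.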